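`C1CC1[NH2+:1][BH3-:6].C1CC1[N:7]=[CH2:9]`

Which bonds have to be made and broken here? Look for H1-N7, H6-C9, H1-N1 and B6-H6 in the reaction as drawn: `C1CC1[NH2+:1][BH3-:6].C1CC1[N:7]=[CH2:9]>>C1CC1[NH:1][BH2:6].C1CC1[NH:7][CH3:9]`. As drawn, from left to right, this step is a transfer of two hydrogens from an amine borane to an imine. What do you see in the first molecule, `C1CC1[NH2+:1][BH3-:6]`? N1 bears a cyclopropyl group, H1, one other hydrogen and B6, and it carries a formal positive charge. B6 bears H6 and two other hydrogens, and it carries a formal negative charge. And the second molecule, `C1CC1[N:7]=[CH2:9]`? N7 bears a cyclopropyl group and is double-bonded to C9, a methylene end with two hydrogens; both atoms are drawn uncharged. Now follow the two hydrogens that move. H1-N1 breaks and H1-N7 forms, with H1 passing from nitrogen to nitrogen. B6-H6 breaks and H6-C9 forms, with H6 passing from boron to carbon. C9-N7 drops to a single bond. What is new in the products? In `C1CC1[NH:7][CH3:9]`, N7 now bears the former H1, and C9 is a methyl carbon. In `C1CC1[NH:1][BH2:6]`, N1 bears one hydrogen and B6 bears two, and both atoms are drawn uncharged. The two barriers are taken from the separated molecules; one level serves throughout, B3LYP-D3(BJ)/def2-SVP in the gas phase, for geometries and harmonic frequencies too; in this class two molecules meet at the saddle point. A barrier with zero-point energy is the electronic barrier plus the change in the energy that vibrations retain at absolute zero. A correction of -1.8 kcal/mol leads from this step's barrier of 5.6 kcal/mol in electronic energy to 3.8 kcal/mol with zero-point energy. 113 steps of the class are counted: their median correction is -1.4 kcal/mol, and four of five run from -1.9 kcal/mol to -0.8 kcal/mol; this step's correction lies inside that range. Expect a further step's barrier with zero-point energy to be its electronic barrier less 1.4 kcal/mol, with a margin of 0.6 kcal/mol, as in at least four of five counted steps of the class. What the median correction gives here, 4.2 kcal/mol, misses the computed 3.8 kcal/mol by 0.4 kcal/mol: inside the margin. With the geometries unchanged, a better level, ωB97M-V/def2-TZVP, gives this step an electronic barrier of 13.2 kcal/mol.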